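What sits on the reacting atoms of `CC[C:9]#[N+:5][CH2-:3].CC(C)/[CH:8]=[CH:6]\C>>CC[C:9]1=[N:5][CH2:3][C@@H:6](C)[C@H:8]1C(C)C`? Take the molecule on the left. C3 is a methylene end with a formal negative charge, bonded to N5, which has a formal positive charge; N5 has a triple bond to C9, and C9 carries an ethyl group. Now the alkene. Its double bond joins C6 and C8; C6 carries a methyl group, C8 an isopropyl group, and each of the two also bears one hydrogen. Reading across to the product, C9-C8 forms, C3-C6 forms, C8-C6 drops to a single bond, C9-N5 drops to a double bond, and a five-membered ring closes that holds C9, N5, C3, C6 and C8.

As drawn, from left to right, this step is a 1,3-dipolar cycloaddition of a nitrile ylide to an alkene.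

That much the drawing settles. What it leaves open is a matter of energy: how high is the saddle point between these two sides, how far apart are the sides themselves, and how much of each answer belongs to the level of theory? Before any number is trusted, one thing has to be known: where the structures came from. The saddle point and the minima on both sides were optimised at B3LYP-D3(BJ)/def2-SVP, and each other level named here is a single point on those geometries. Unless something else is named, barriers are counted from the separated molecules and given in electronic energy, in the gas phase, at B3LYP-D3(BJ)/def2-SVP.

So what separates the molecules from the saddle point at the geometry's own level? The calculation finds a 6.8 kcal/mol barrier at B3LYP-D3(BJ)/def2-SVP in the gas phase, in electronic energy, above the separated molecules. And the two sides of the step? Between them lies a reaction energy of -69.1 kcal/mol at B3LYP-D3(BJ)/def2-SVP in the gas phase, in electronic energy, between the separate, relaxed molecules of the two sides.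

Can a sceptic take those two numbers as they stand, or do they belong to one basis set? The next level, B3LYP-D3(BJ)/6-31G(d), differs in the basis set alone. Its single points yield a 5.6 kcal/mol barrier at B3LYP-D3(BJ)/6-31G(d)//B3LYP-D3(BJ)/def2-SVP in the gas phase, in electronic energy, above the separated molecules. For the two sides they yield a reaction energy of -71.9 kcal/mol at B3LYP-D3(BJ)/6-31G(d)//B3LYP-D3(BJ)/def2-SVP in the gas phase, in electronic energy, between the separate, relaxed molecules of the two sides. What is the shift against the geometry's own level, and in which direction? In electronic energy in the gas phase, the change from B3LYP-D3(BJ)/def2-SVP to B3LYP-D3(BJ)/6-31G(d)//B3LYP-D3(BJ)/def2-SVP lowers the barrier, counted from the separated molecules, by 1.2 kcal/mol.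

One level remains to be checked. What barrier has to be written down there? The single points come to a 14.8 kcal/mol barrier at B3LYP/6-31G(d)//B3LYP-D3(BJ)/def2-SVP in the gas phase, in electronic energy, above the separated molecules. The two sides now stand at a reaction energy of -61.8 kcal/mol at B3LYP/6-31G(d)//B3LYP-D3(BJ)/def2-SVP in the gas phase, in electronic energy, between the separate, relaxed molecules of the two sides. And the shift against the geometry's own level? In electronic energy in the gas phase, the change from B3LYP-D3(BJ)/def2-SVP to B3LYP/6-31G(d)//B3LYP-D3(BJ)/def2-SVP raises the barrier, counted from the separated molecules, by 8.0 kcal/mol.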